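Start with what the forecaster had on its desk: the drawn structures, the bonds that change, the level, the medium and the question asked. It had no energy, no distance and no bond order from the calculation. You stand where it stood, with this reaction in front of you: `C[C:6]1=[C:4](c2cccnc2)[CH2:8]C[CH2:9]1>>C[C:6]1=[CH:9]C[CH:8]=[C:4]1c1cccnc1.[H][H]`. As drawn, from left to right, this step is a loss of dihydrogen from a five-membered ring (a 1,4-elimination across the ring).

What can you read off the drawing? The reactant has one five-membered ring, with C4 and C6 joined by its double bond. C6 bears a methyl group and C4 bears a pyridine ring. C8 is the ring carbon beside C4, C9 is the ring carbon beside C6, and one further ring carbon, a methylene, links C8 to C9. H8 is on C8 and H9 is on C9. Count the hydrogens: the reactant carries two on C8 and two on C9, and the ring of the product keeps one on each.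

Which bonds must change? H8-C8 breaks, C9-H9 breaks, and H8-H9 forms, which leaves dihydrogen as a product. In the drawn product C8-C4 rises to a double bond, C6-C9 rises to a double bond, and C4-C6 drops to a single bond. Neither the methyl group nor the pyridine ring has a bond in that list of changes.

Now follow the forecaster. The forecaster reasoned that both hydrogens would leave in one cyclic transition state with no intermediate. It argued that the driving force should be weak, since a pair of carbon-hydrogen bonds would be traded for one hydrogen-hydrogen bond plus a conjugated diene. The forecaster inferred its barrier from that trade. What should the saddle point look like? The forecaster pictured C9-H9 and H8-C8 as stretched but unbroken. It thought that the forming H8-H9 bond would already be short, since a hydrogen molecule should be compact. It judged that the two cleavages would be comparably advanced, and it concluded that the transition state would be central.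

Keep the barrier, the two lengths and the shape in your head, and take them one at a time. For the energies, fix the terms: unless something else is named, barriers are counted from the minimum at the reactant end of the path and given in free energy (harmonic, 1 M), in the gas phase, at PBE0-D3(BJ)/def2-TZVP//B3LYP-D3(BJ)/def2-SVP. Where does the step end? The calculation assigns it a reaction energy of 23.8 kcal/mol at PBE0-D3(BJ)/def2-TZVP//B3LYP-D3(BJ)/def2-SVP in the gas phase, in free energy (harmonic, 1 M), between the minima at the two ends of the path. Does anything lie between the two ends of the path? The path runs in one stage. And how high is the saddle point?

On the geometries optimised at B3LYP-D3(BJ)/def2-SVP, the saddle point's and those of the minima on both sides, the barrier in free energy (harmonic, 1 M) above the minimum at the reactant end of the path in the gas phase comes to 56.3 kcal/mol at B3LYP-D3(BJ)/def2-SVP, 61.2 kcal/mol at B3LYP/6-31G(d), 61.0 kcal/mol at M06-2X/def2-TZVP, 59.9 kcal/mol at ωB97M-V/def2-TZVP and 56.4 kcal/mol at PBE0-D3(BJ)/def2-TZVP. The blind forecast of 65.0 kcal/mol for the barrier in free energy (harmonic, 1 M) above the minimum at the reactant end of the path at PBE0-D3(BJ)/def2-TZVP//B3LYP-D3(BJ)/def2-SVP in the gas phase lies 8.6 kcal/mol over the calculated value.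

Next comes the geometry, one bond at a time. Dihydrogen at the close of the step has an H8-H9 distance of 0.76 Å at the product end of the path, and the optimised saddle point has an H8-H9 distance of 0.99 Å at the transition state. The forecast of 1.00 Å for H8-H9 is 0.01 Å longer than the calculated value and counts as a hit.

What about the bonds to carbon? The starting structure has a C9-H9 distance of 1.11 Å at the reactant end of the path, and the saddle point has a C9-H9 distance of 1.59 Å at the transition state. The forecast of 1.45 Å for C9-H9 is 0.14 Å shorter than the calculated value. As for the partner bond, H8-C8 at the transition state, 1.57 Å, and C9-H9, 1.59 Å, are about the same.

How far has each bond come at that point? The bond orders are of Wiberg's kind, in the IAO basis and the charges are IAO charges, at B3LYP-D3(BJ)/def2-SVP. The saddle point carries H8-H9 with a bond order of 0.49 at the transition state, H8-C8 with a bond order of 0.40 and C9-H9 with a bond order of 0.39. On the hydrogen leaving C8 you find H8 with a charge of 0.12 e at the reactant end of the path and then H8 with a charge of 0.01 e at the transition state. On C8 itself you find C8 with a charge of -0.24 e at the reactant end of the path and then C8 with a charge of -0.16 e at the transition state.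

Now set each bond against its end point. H8-H9 has covered 49% of the way to its product bond order. H8-C8 has covered 57% of the way to its product bond order, and C9-H9 has covered 59% of the way to its product bond order. C9-H9 and H8-C8 are about equally far along at the transition state. The three forming and breaking bonds have made 55% of their change in bond order on average at the transition state, with a synchronicity of 0.94 at the transition state. The blind forecast that the transition state would be central holds: this is a central transition state.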